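What does this step do to its bonds, and how high is its barrier? On the left of `COc1ccccc1[SiH2:9][C:7](C)=[O:8]>>COc1ccccc1[SiH2:9][O:8][C:7]C`, Si9 bears two hydrogens and a benzene ring, and its fourth bond goes to C7, which bears a methyl group and a double bond to O8. As drawn, from left to right, this step is a 1,2-shift of silicon from carbon to oxygen in an acylsilane. The benzene ring carries a methoxy group on the carbon next to the one joined to Si9, and the oxygen of that group is not among the labelled atoms. The reactant is neutral, with no formal charge on any atom, and a single molecule makes up the left side, with no partner beside it. Si9 has four neighbours, C7 has three and O8 has one, and the reacting atoms form the chain Si9-C7-O8. One bond breaks and one forms along this chain, and a third changes its order. Si9-C7 breaks. Si9-O8 forms, between two atoms that are joined through C7 in the reactant. C7-O8 drops to a single bond. The bonds from Si9 to its two hydrogens and to the ring stand on both sides of the arrow, as do the bond from C7 to the methyl group and every bond within the ring and the methoxy group. Both sides hold the same atoms. New in the product is the silicon-oxygen bond: Si9 has four neighbours again, with O8 in the place of C7, O8 now bridges Si9 and C7, and C7, drawn with no hydrogen, bears two groups, the methyl group and O8. B3LYP-D3(BJ)/def2-SVP, gas phase, for energies, geometries and harmonic frequencies alike; in this class one molecule passes through the saddle point, and both barriers count from the reactant at its lowest located minimum. Vibrations keep half a quantum each even at absolute zero: the zero-point energy; its change on the way to the saddle point goes into the barrier. 38.3 kcal/mol in electronic energy, 37.2 kcal/mol with zero-point energy: a correction of -1.1 kcal/mol. Four in five of 81 counted reactions of the class show a correction from -1.1 kcal/mol to -0.4 kcal/mol, median -0.7 kcal/mol. What to try on a further reaction of the class: take off 0.7 kcal/mol, allow a margin of 0.4 kcal/mol; at least four cases in five stayed inside that. Here: 37.6 kcal/mol with the median correction, 37.2 kcal/mol by the calculation: 0.4 kcal/mol apart, inside the margin.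

How often such an estimate holds was counted on some computed cases of the class; for further cases it may hold less often.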